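What has to happen in `C[C:4](=O)[N:5](C)/[CH:7]=[N:1]/c1cccc(C#N)c1>>C[C:4](=O)[N:1](c1cccc(C#N)c1)/[CH:7]=[N:5]/C`, and how far does the barrier of this step depend on the way it is computed?

C4-N1 has to form and C4-N5 has to break. As drawn, from left to right, this step is a 1,3-shift of an acyl group between the two nitrogens of an amidine.

Take the reactant one atom at a time. C4 is the carbonyl carbon of an acetyl group: it bears a methyl group and a doubly bonded oxygen, and its third bond goes to N5. N5 carries that acetyl group, a methyl group and C7, all through single bonds. C7 is the central carbon of the amidine and bears one hydrogen, with a single bond to N5 and a double bond to N1. N1 has two neighbours, C7 and an aryl ring. That ring is a benzene ring of six carbons, with a cyano group at the position meta to N1. The ring and its cyano group take part in none of the listed bond changes, and neither does the methyl group on N5 or the one on C4.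

In the product, N1 bears the acetyl group through the new bond to C4, along with the aryl ring and C7. N5-C7 rises to a double bond and C7-N1 drops to a single bond, which leaves N5 with two neighbours, its methyl group and C7. C7 keeps its hydrogen. No new ring forms. Neither molecule carries a formal charge, and the two are isomers.

Geometries from B3LYP-D3(BJ)/def2-SVP; on them electronic energies in the gas phase, barriers from the reactant at its lowest located minimum. From B3LYP/def2-SVP to B3LYP-D3(BJ)/def2-SVP this step's barrier goes from 39.7 kcal/mol to 39.1 kcal/mol: by -0.6 kcal/mol. Among the 30 steps of its class computed alike the median move is +0.1 kcal/mol; between -0.8 kcal/mol and +0.7 kcal/mol lie eight of ten: this step lies inside that span. The class's median move, +0.1 kcal/mol, is small: what counts on a next step of this class computed alike is the allowance: the barrier at B3LYP/def2-SVP with the median added came within 0.9 kcal/mol of the barrier at B3LYP-D3(BJ)/def2-SVP in eight of ten or more of these steps. Held against this step: the sum, 39.8 kcal/mol, lies 0.7 kcal/mol from the barrier at B3LYP-D3(BJ)/def2-SVP, 39.1 kcal/mol: inside the allowance.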